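The structures come first: `[H]/N=[C:4](\[C:2](=O)O)[CH:9](C)[N:1](C)C>>C[CH:9]=[C:4]=N.C[N:1](C)[C:2](=O)O`. On first sight the forecaster thought that the dimethylamino nitrogen would move from C9 to the carboxyl carbon C2 and that the bond from C2 to C4 would be severed in the same act.

The drawing can be read atom by atom. C4 is the hub of the reactant. It carries the imine nitrogen with its hydrogen, the carboxyl carbon C2 and the saturated carbon C9. C9 bears a methyl group and the dimethylamino nitrogen N1. On the product side two molecules stand apart. One is `C[CH:9]=[C:4]=N`, where C9 and C4 are joined in a cumulated chain that ends at nitrogen. The other is `C[N:1](C)[C:2](=O)O`, where N1 is bound to C2 beside its two oxygens. Reading across, N1-C2 forms, C2-C4 breaks and C9-N1 breaks, while C9-C4 rises to a double bond. C2, C4, C9 and N1 make up a ring of four atoms at the transition state.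

The forecaster argued that the dimethylamino group would be a good nucleophile toward the carboxyl carbon. The imine nitrogen on C4 should accept electron density during the cleavage, which would help the fragmentation. The forecaster pictured the electrons of the breaking C2-C4 bond passing into the new cumulated double bond as N1 departed. Against these aids the forecaster judged the four-atom exchange a poor electronic arrangement. The cost of creating a cumulated system while breaking a carbon-carbon single bond should also weigh on the step. The forecaster assumed the step would be uphill since one carbon-carbon bond and one carbon-nitrogen bond would be traded for a single carbon-nitrogen bond plus a cumulated system. The forecaster inferred its figure for the barrier from these costs. The transition state should resemble the products. C9-N1 should be well stretched and the forming N1-C2 bond should be fairly advanced.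

The calculation locates a saddle point with a single imaginary frequency of 614i cm-1, and the path has a single stage. The bond that forms comes first. The product side of the path has N1-C2 measuring 1.36 Å at the product end of the path, and the saddle point has N1-C2 measuring 1.53 Å at the transition state. The forecast of 1.72 Å for N1-C2 is 0.19 Å longer than the calculated value. The breaking bond to N1 shows C9-N1 measuring 1.46 Å at the reactant end of the path and C9-N1 measuring 2.27 Å at the transition state. The forecast of 2.15 Å for C9-N1 is 0.12 Å shorter than the calculated value and counts as a hit. The remaining bond of the three shows C2-C4 measuring 1.53 Å at the reactant end of the path and C2-C4 measuring 1.78 Å at the transition state.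

Lengths are one measure of progress, and bond orders are another. For these, the bond orders are of Wiberg's kind, in the IAO basis and the charges are IAO charges, at B3LYP-D3(BJ)/def2-SVP. The saddle point carries N1-C2 with a bond order of 0.83 at the transition state, C2-C4 with a bond order of 0.54 and C9-N1 with a bond order of 0.28. Beside them stands C9-C4 with a bond order of 1.24. The bond order of C9-N1 at the transition state, 0.28, is smaller than that of C2-C4, 0.54. Set against the whole change from one end of the path to the other, N1-C2 stands at 69% of its change in bond order at the transition state, and C9-N1 stands at 72% of its change in bond order. C2-C4 stands at 42% of its change in bond order. At the transition state, C9-N1 and N1-C2 are about equally far along, and at the transition state, N1-C2 is further along than C2-C4. Along the path N1-C2 changes before C2-C4. The three forming and breaking bonds have made 61% of their change in bond order on average at the transition state, with a synchronicity of 0.85 at the transition state. The blind forecast that the transition state would be late holds: the transition state is late.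

The motion along the imaginary mode is a further matter. C2-C4 makes up 78% of the stretching of the three forming and breaking bonds in the imaginary mode, C9-N1 makes up 17% of the stretching of the three forming and breaking bonds in the imaginary mode, and N1-C2 makes up 4% of the stretching of the three forming and breaking bonds in the imaginary mode.

The energy of the step remains. For what comes now, barriers are counted from the minimum at the reactant end of the path; unless something else is named they are given in electronic energy, in the gas phase, at ωB97M-V/def2-TZVP//B3LYP-D3(BJ)/def2-SVP. The two ends of the path are separated by a 5.1 kcal/mol reaction energy in electronic energy between the minima at the two ends of the path at ωB97M-V/def2-TZVP//B3LYP-D3(BJ)/def2-SVP in the gas phase. The height of the saddle point is the last question. Keeping the structures of the saddle point and of the minima on both sides as B3LYP-D3(BJ)/def2-SVP gave them, the barrier in electronic energy above the minimum at the reactant end of the path in the gas phase is 68.0 kcal/mol at B3LYP-D3(BJ)/def2-SVP, 73.5 kcal/mol at M06-2X/def2-TZVP and 73.5 kcal/mol at ωB97M-V/def2-TZVP. The blind forecast of 45.0 kcal/mol for the barrier in electronic energy above the minimum at the reactant end of the path at ωB97M-V/def2-TZVP//B3LYP-D3(BJ)/def2-SVP in the gas phase lies 28.5 kcal/mol under the calculated value.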